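Which ring closure of the azide `COC(=O)CN=[N+]=[N-]` with the alkyne `C#CCc1ncco1` has the smaller barrier, and what sets the two transition states apart?

The answer starts from the labelled partners. In `COC(=O)C[N:3]=[N+:1]=[N-:4]` the nitrogen chain runs N3, N1, N4. N3 carries a methylene group, and that methylene carries the methyl ester, so the carbonyl carbon stands two bonds from N3. N1 sits in the middle of the chain, and N4 is its bare end. In `c1coc(C[C:9]#[CH:7])n1` the triple bond joins C9 and C7. C9 carries a methylene group, and that methylene is joined to the oxazole ring at the ring carbon between oxygen and nitrogen. C7 carries a hydrogen and nothing else. Neither the ester group nor the oxazole ring takes part in the bonds that form.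

Which bonds must form? Each end of the azide chain has to meet one carbon of the triple bond, and this can happen in two ways. Both ways give a five-membered ring of three nitrogens and two carbons, and the two products are isomers.

The first way is the substituted carbon at substituted nitrogen path, `COC(=O)C[N:3]=[N+:1]=[N-:4].c1coc(C[C:9]#[CH:7])n1>>COC(=O)C[n:3]1[n:1][n:4][cH:7][c:9]1Cc1ncco1`. Here N3-C9 forms and N4-C7 forms. The product is `COC(=O)C[n:3]1[n:1][n:4][cH:7][c:9]1Cc1ncco1`, and in its ring N3 and C9 are neighbours, each with its methylene group.

The second way is the substituted carbon at terminal nitrogen path, `COC(=O)C[N:3]=[N+:1]=[N-:4].c1coc(C[C:9]#[CH:7])n1>>COC(=O)C[n:3]1[n:1][n:4][c:9](Cc2ncco2)[cH:7]1`. Here N3-C7 forms and N4-C9 forms. The product is `COC(=O)C[n:3]1[cH:7][c:9](Cc2ncco2)[n:4][n:1]1`, and in its ring C7, with its hydrogen, stands between N3 and C9.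

What would one expect from these drawings alone? The forecaster judged that neither partner was strongly polarised and that the electronic preference would be small. It reasoned that the ester-bearing methylene on N3 and the oxazolylmethyl group on C9 would be forced close together as the ring closed. For the other path it reasoned that this closeness would disappear. The forecaster thought that a weak orbital bias pairing N4 with C7 and N3 with C9 would offset part of that effect. The forecaster expected that the substituted carbon at terminal nitrogen path would have the lower barrier, and it guessed a figure for the gap.

Energies are given in electronic energy at ωB97M-V/def2-TZVP//B3LYP-D3(BJ)/def2-SVP in the gas phase and a barrier is counted from the separated molecules, unless something else is named. The order of the two barriers: the blind forecast that the substituted carbon at terminal nitrogen path would have the lower barrier does not hold: the barrier in electronic energy above the separated molecules at ωB97M-V/def2-TZVP//B3LYP-D3(BJ)/def2-SVP in the gas phase on the substituted carbon at terminal nitrogen path, 19.1 kcal/mol, is higher than that on the substituted carbon at substituted nitrogen path, 15.0 kcal/mol. The blind forecast of 1.5 kcal/mol for the gap by which the substituted carbon at terminal nitrogen path would lie below the other, both barriers taken in electronic energy above the separated molecules at ωB97M-V/def2-TZVP//B3LYP-D3(BJ)/def2-SVP in the gas phase, came out 5.6 kcal/mol too large.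

Now each transition state in turn. The bond orders are of Wiberg's kind, in the IAO basis, at B3LYP-D3(BJ)/def2-SVP. Of the two new bonds of the ring with neighbouring substituted atoms, N3-C9 has covered 21% of the way to its product bond order at the transition state of the substituted carbon at substituted nitrogen path, and N4-C7 has covered 24% of the way to its product bond order. For the pair, on average the two forming bonds stand at 22% of their change in bond order. This saddle point has a synchronicity of 0.92 at the transition state of the substituted carbon at substituted nitrogen path. N4-C7 and N3-C9 are about equally far along at the transition state of the substituted carbon at substituted nitrogen path.

Turning to the other ring closure, N3-C7 has covered 22% of the way to its product bond order at the transition state of the substituted carbon at terminal nitrogen path, and N4-C9 has covered 21% of the way to its product bond order. For this pair, on average the two forming bonds stand at 22% of their change in bond order. This saddle point has a synchronicity of 0.98 at the transition state of the substituted carbon at terminal nitrogen path. N3-C7 and N4-C9 are about equally far along at the transition state of the substituted carbon at terminal nitrogen path.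

With both saddle points described, the two barriers can be set side by side: the barrier in electronic energy above the separated molecules at ωB97M-V/def2-TZVP//B3LYP-D3(BJ)/def2-SVP in the gas phase of the substituted carbon at substituted nitrogen path lies 4.1 kcal/mol below that of the substituted carbon at terminal nitrogen path. The substituted carbon at substituted nitrogen path is favoured over the substituted carbon at terminal nitrogen path, of the paths computed.

What, then, separates the two transition states? Where do they stand on their paths? The transition state is early in both paths. How much bond making has taken place at each? The mean share of their change in bond order that the two forming bonds have made at the transition state of the substituted carbon at terminal nitrogen path, 22%, and that at the transition state of the substituted carbon at substituted nitrogen path, 22%, are about the same. And how evenly do the two new bonds share it? The synchronicity at the transition state of the substituted carbon at substituted nitrogen path, 0.92, is smaller than that at the transition state of the substituted carbon at terminal nitrogen path, 0.98.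

The two isomeric products come next: the reaction energy in electronic energy between the separate, relaxed molecules of the two sides at ωB97M-V/def2-TZVP//B3LYP-D3(BJ)/def2-SVP in the gas phase on the substituted carbon at terminal nitrogen path, -76.8 kcal/mol, is higher than that on the substituted carbon at substituted nitrogen path, -78.2 kcal/mol. One comparison remains: the barrier in electronic energy above the separated molecules at B3LYP-D3(BJ)/def2-SVP in the gas phase on the substituted carbon at substituted nitrogen path, 7.8 kcal/mol, is lower than that on the substituted carbon at terminal nitrogen path, 13.5 kcal/mol.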